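`COC(=O)[CH:9]=[N+:4]=[N-:8].FC(F)(F)[C:5]#[N:3]`

Two bonds have to be made here, C9-C5 and N8-N3: `COC(=O)[CH:9]=[N+:4]=[N-:8].FC(F)(F)[C:5]#[N:3]>>COC(=O)[C@@H:9]1[N:4]=[N:8][N:3]=[C:5]1C(F)(F)F`. The step drawn here, read from left to right, is a 1,3-dipolar cycloaddition of a diazo compound to a nitrile. The diazo partner, `COC(=O)[CH:9]=[N+:4]=[N-:8]`, is methyl diazoacetate. Its carbon C9 carries one hydrogen, the ester group, which is a methyl ester, and a double bond to N4. N4 is drawn with a formal plus charge and a second double bond running on to N8, the end atom of the chain, which is drawn with a formal minus charge. The other partner, `[N:3]#[C:5]C(F)(F)F`, is trifluoroacetonitrile. Its carbon C5 holds the trifluoromethyl group and a triple bond to N3, and N3 carries nothing else. On the drawing, C9 of the diazo chain joins C5 of the nitrile, and the far end of the chain, N8, joins N3. C9 and N8 are the two ends of one chain, and C5 and N3 are the two atoms of the cyano group, so the partners are tied to each other at both ends. No bond has to be broken outright on this drawing; the remaining changes are changes of bond order. C9-N4 drops to a single bond. C5-N3 drops to a double bond. The product, `COC(=O)[C@@H:9]1[N:4]=[N:8][N:3]=[C:5]1C(F)(F)F`, is a five-membered ring of two carbons and three nitrogens, and both formal charges are gone. C9 now bears its hydrogen and the ester group on a ring carbon with four single bonds, drawn as one mirror form, while C5 keeps the trifluoromethyl group beside its double bond to N3. Gas phase, electronic energies, barriers from the separated molecules; the geometries come from B3LYP-D3(BJ)/def2-SVP. The barrier of this step: 19.3 kcal/mol at M06-2X/def2-TZVP; 17.3 kcal/mol at ωB97M-V/def2-TZVP; the move, -2.0 kcal/mol. In its class, 44 steps computed alike, the same change comes to -1.7 kcal/mol in the median and to between -2.8 kcal/mol and -1.0 kcal/mol in eight of ten: this step lies inside that span. In eight of ten or more of these steps the class's median, added to the barrier at M06-2X/def2-TZVP, gave the barrier at ωB97M-V/def2-TZVP to within 1.1 kcal/mol: on a next step of the class computed alike allow for that much. For this step too the sum came within the allowance: 17.6 kcal/mol, 0.3 kcal/mol from its barrier at ωB97M-V/def2-TZVP; with nothing added the two barriers lie 2.0 kcal/mol apart; this step is itself among the 44 steps counted.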